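Question: for the addition of `CC1(O)CC1` to `O=CC=O` that gives `CC(=O)CCC(O)C=O`, what does a forecast from the structures alone say about the barrier, the changing bonds and the position of the transition state, and what does the calculation give?

The forecaster thought of an ene-like addition on seeing the two reactants. The forecaster pictured the ring bond of the three-membered ring as the nucleophile and the aldehyde carbon of the dialdehyde as its target. The labelled reaction is `C[C:1]1([OH:4])C[CH2:8]1.O=C[CH:6]=[O:9]>>C[C:1](C[CH2:8][CH:6](C=O)[OH:9])=[O:4]`. Read off the drawing, C8-C6 forms and O9-H4 forms, while C1-C8 breaks and O4-H4 breaks. C1-O4 rises to a double bond, and C6-O9 drops to a single bond. The reacting atoms C1, C8, C6, O9, H4 and O4 form a ring of six atoms at the transition state.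

On the position of the transition state, the forecaster reasoned that opening the small ring and gaining a ketone group and a new carbon-carbon bond should release a great deal of energy. The forecaster argued that only one aldehyde pi bond would be paid for this. The forecaster concluded that the transition state should therefore look like the reactants, which is to say early.

On the barrier, the forecaster weighed two sides. The neighbouring formyl group was expected to make the dialdehyde a good electrophile. The oxygen lone pair next to C1 was expected to push electron density into the breaking ring bond, and the methyl group on C1 was thought to steady the developing carbonyl carbon. Against this, the forecaster argued that a carbon-carbon sigma bond would have to be cleaved with no catalyst, and that the cyclic arrangement would be demanding. The forecaster compared the case with uncatalysed ene reactions of activated carbonyl compounds, and it reasoned that attraction between the hydroxyl group and O9 should take something off the value.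

On the geometry, the forecaster expected the new carbon-carbon bond to be the more advanced change at the saddle point. The forecaster reasoned that negative charge should gather on O9 and positive character on C1, and that the hydrogen should remain close to O4. The O4-H4 bond was expected to be only a little stretched.

The saddle point and the energies are the RGD1 data set's: electronic energies at B3LYP-D3/TZVP in the gas phase, each side as the set optimised it, each molecule on its own. The set assigned the saddle point to this reaction with a trained classifier and reports no path followed from it at a DFT level. Bond orders (Wiberg, IAO basis) and IAO charges are ours, at B3LYP-D3(BJ)/def2-SVP on the set's geometries.

The geometry comes next, beginning with the carbon-carbon contact between the two reactants. The optimised saddle point has a C8-C6 distance of 2.22 Å at the transition state. For this contact, the forecast of 2.10 Å for C8-C6 was 0.12 Å too short, which counts as a hit. The ring bond next to it shows a C1-C8 distance of 1.98 Å. The hydrogen H4 sits between the two oxygen atoms, and on the side of its old partner the structure has an O4-H4 distance of 1.11 Å. The forecast of 1.05 Å for O4-H4 was 0.06 Å too short, which counts as a hit. Toward the aldehyde oxygen the same hydrogen shows an O9-H4 distance of 1.32 Å.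

Then the energies. The step has a -45.5 kcal/mol reaction energy. The way back meets a reverse barrier above the product that comes to 63.2 kcal/mol. In the forward direction the calculation finds a barrier above the separate reactants that comes to 17.7 kcal/mol. On that height: the blind forecast of 25.0 kcal/mol for the barrier was 7.3 kcal/mol too high.

What remains is how far the four forming and breaking bonds have come at the saddle point, which the bond orders answer. For the two forming bonds, C8-C6 has made 42% of its change in bond order at the transition state, and O9-H4 has made 40% of its change in bond order. For the two breaking bonds, C1-C8 has made 57% of its change in bond order, and O4-H4 has made 40% of its change in bond order. On average the four forming and breaking bonds stand at 45% of their change in bond order. As to where that places the saddle point, the blind forecast that the transition state would be early does not hold: the transition state is central.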